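What happens to the ring in this step: `C[N:6]1[C:2](=[O:9])[C:3](=O)[CH:1]=[C:5]1c1ccc(C(=O)C(F)(F)F)cc1>>C/[N:6]=[C:5](\c1ccc(C(=O)C(F)(F)F)cc1)[CH:1]=[C:3]=O.[C-:2]#[O+:9]`?

Start with the groups around the reacting atoms. The reactant has a five-membered ring made of N6, C2, C3, C1 and C5. N6 bears a methyl group and is bonded to C2 and C5. C2 is a carbonyl carbon, double-bonded to O9, and stands between N6 and C3. C3 is the neighbouring carbonyl carbon, bonded to C2 and C1, and its oxygen carries no label. C1 bears one hydrogen and is double-bonded to C5. C5 bears a benzene ring, and that ring carries a trifluoroacetyl group at the para position.

As drawn, from left to right, this step is a loss of carbon monoxide from a pyrrole-2,3-dione to an imidoylketene.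

Two ring bonds break, N6-C2 and C2-C3, and C2 is the atom they share. C2 and O9 then form a molecule of their own, carbon monoxide, drawn with a triple bond between C2 and O9, a formal negative charge on C2 and a formal positive charge on O9. The other four ring atoms now make an open chain, with N6 at one end and C3 at the other. N6-C5 rises to a double bond, and N6 is now an imine nitrogen bearing the methyl group. C1-C5 drops to a single bond, which leaves C5 bonded to N6, C1 and the benzene ring. C3-C1 rises to a double bond, and C3 now has two double bonds, one to C1 and one to its oxygen.

The two barriers told here count from the reactant at its lowest located minimum; in this class one molecule passes through the saddle point; all at B3LYP-D3(BJ)/def2-SVP, geometries and harmonic frequencies too, as an ideal gas at 298.15 K and 1 atm. A free energy of activation holds more than the electronic barrier: the changes in zero-point energy and thermal enthalpy, and the entropy change times minus the temperature. This step's barrier is 44.8 kcal/mol in electronic energy and 39.9 kcal/mol in free energy: a correction of -4.9 kcal/mol. Counted over 220 of the class's steps, the correction has a median of -4.9 kcal/mol; the middle four fifths reach from -5.5 kcal/mol to -4.2 kcal/mol; the step told here lies inside that range. A margin of 0.7 kcal/mol around the electronic barrier less 4.9 kcal/mol took in at least four in five of these steps: keep it for a further step. On this step the rule predicts 39.9 kcal/mol, the calculation finds 39.9 kcal/mol, 0.0 kcal/mol away, inside the margin.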